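`CC(C)/[CH:3]=[S+:2]/[O-:8].C[C:6]#[C:1]c1cccnc1`

Take a pencil and draw the ring of five atoms in which the bonds change: C3, S2 and O8 from `CC(C)/[CH:3]=[S+:2]/[O-:8]`, then C1 and C6 from the triple bond of its partner. Walk around it and you pass C3, S2, O8, C1, C6 and come back to C3. Two bonds form, C3-C6 and O8-C1, while C3-S2 drops to a single bond and C1-C6 drops to a double bond. C3 carries the isopropyl group and C6 carries a methyl group in both reactions.

So what differs between the two reactions? One group, the one on C1. The partner is `C[C:6]#[C:1]c1cccnc1` in the 3-pyridyl member and `C[C:6]#[C:1]c1ccco1` in the 2-furyl member. C1 gains a bond in this step, and the group stands directly on that atom.

That leaves you with some open questions. What does the swap do to the barrier? What happens to each new bond at the transition state? How evenly do those bonds change, and where does the step end?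

Barriers need a convention, and here it is this: unless something else is named, an energy here is an electronic energy at ωB97M-V/def2-TZVP on geometries from B3LYP-D3(BJ)/def2-SVP in the gas phase, and a barrier is counted from the complex of the two partners. Now put the two members side by side: from the 2-furyl member to the 3-pyridyl member the barrier in electronic energy above the complex of the two partners at ωB97M-V/def2-TZVP//B3LYP-D3(BJ)/def2-SVP in the gas phase goes down by 2.4 kcal/mol, from 30.0 kcal/mol to 27.6 kcal/mol.

Next, open up each transition state. For the bonds you need one convention too: the bond orders are of Wiberg's kind, in the IAO basis, at B3LYP-D3(BJ)/def2-SVP. The group stands on C1, and the bond that closes onto C1 is O8-C1. How long is it? In the optimised structures, O8-C1 at the transition state of the 2-furyl member, 2.40 Å, is longer than that bond at the transition state of the 3-pyridyl member, 2.24 Å. The other new bond starts at C6, the neighbour of C1. What does it measure? Here the calculation finds that C3-C6 at the transition state of the 3-pyridyl member, 2.21 Å, is longer than that bond at the transition state of the 2-furyl member, 2.13 Å.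

Which of the two has come further in the 2-furyl member? At the transition state of the 2-furyl member, C3-C6 is further along than O8-C1. How far have the two forming bonds come overall? Computed for both members, the mean share of their change in bond order that the two forming bonds have made at the transition state of the 2-furyl member, 29%, and that at the transition state of the 3-pyridyl member, 30%, are about the same. And how evenly do they change? The synchronicity at the transition state of the 2-furyl member, 0.63, is smaller than that at the transition state of the 3-pyridyl member, 0.80. As for the place on the path, the transition state is early in both members.

Where does the step end, once the ring is closed? The reaction energy in electronic energy between the minima at the two ends of the path at ωB97M-V/def2-TZVP//B3LYP-D3(BJ)/def2-SVP in the gas phase for the 2-furyl member, -43.6 kcal/mol, is higher than that for the 3-pyridyl member, -46.6 kcal/mol.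

Does the C3-C6 distance at the transition state go along with the barrier here?

In this pair the lower barrier in electronic energy above the complex of the two partners at ωB97M-V/def2-TZVP//B3LYP-D3(BJ)/def2-SVP in the gas phase goes with the longer C3-C6 distance at the transition state.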